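In the ring of `O=c1o[cH:1][cH:9][cH:6][cH:8]1`, C1 sits next to the ring oxygen and C8 next to the carbonyl carbon, while C9 and C6 lie between them and carry only hydrogen. In `COC(=O)O[CH:4]=[CH2:7]`, C4 carries the oxygen of the methyl carbonate group and C7 is the unsubstituted methylene end. The whole step as drawn: `O=c1o[cH:1][cH:9][cH:6][cH:8]1.COC(=O)O[CH:4]=[CH2:7]>>COC(=O)O[C@@H:4]1[C@@H:1]2OC(=O)[C@@H:8]([CH:6]=[CH:9]2)[CH2:7]1`.

As drawn, from left to right, this step is a Diels-Alder reaction of a 2-pyrone with an alkene.

Two bonds form, C8-C7 and C1-C4. C6-C9 rises to a double bond and C7-C4, C1-C9 and C6-C8 drop to single bonds. Nothing leaves in this step: `COC(=O)O[C@H]1C[C@@H]2C=C[C@H]1OC2=O` still holds the ring oxygen and the carbonyl group, now as a bridge.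

What to make of that from the structures alone? The forecaster pictured C1, C9, C6 and C8 as a conjugated diene held in a fixed cis arrangement. The forecaster reasoned that engaging this diene would cost part of the ring's stabilization and would raise the barrier. It judged an oxygen on the alkene to be only a mild activator. The forecaster expected only some help from pairing a somewhat electron-poor ring with an electron-rich alkene. The forecaster concluded that the barrier would be raised on balance. For the far end of the path, the forecaster reasoned that trading two pi bonds for two sigma bonds would release energy. It expected the lost ring stabilization and the bridged skeleton to take back part of that gain.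

So, how high is the barrier? Unless something else is named, barriers are counted from the separated molecules and given in electronic energy, in the gas phase, at ωB97M-V/def2-TZVP//B3LYP-D3(BJ)/def2-SVP. Counted this way, the step has a 23.8 kcal/mol barrier at ωB97M-V/def2-TZVP//B3LYP-D3(BJ)/def2-SVP in the gas phase, in electronic energy, above the separated molecules. The blind forecast of 28.0 kcal/mol for the barrier in electronic energy above the separated molecules at ωB97M-V/def2-TZVP//B3LYP-D3(BJ)/def2-SVP in the gas phase lies 4.2 kcal/mol over the calculated value.

Now the starting point. The two partners also form a complex at the reactant end of the path, and that minimum is a starting point of its own. Taken from there, the step has a 29.5 kcal/mol barrier at ωB97M-V/def2-TZVP//B3LYP-D3(BJ)/def2-SVP in the gas phase, in electronic energy, above the complex of the two partners.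

The two zeros can be compared once more on the energies of the optimisation itself. Counted from the complex of the two partners the barrier in electronic energy at B3LYP-D3(BJ)/def2-SVP in the gas phase is 9.1 kcal/mol higher than counted from the separated molecules. The depth of the complex is no sharp number here: in a double-zeta basis close partners borrow each other's basis functions, and that lowers both the complex and the transition state by a few kcal/mol against the separated molecules.

Next comes the level of theory, with the geometries left alone. With the saddle point and the minima on both sides kept as optimised at B3LYP-D3(BJ)/def2-SVP, the barrier in electronic energy above the separated molecules in the gas phase comes to 17.9 kcal/mol at B3LYP-D3(BJ)/def2-SVP, 17.9 kcal/mol at B3LYP-D3(BJ)/6-31G(d), 23.7 kcal/mol at B3LYP-D3(BJ)/def2-TZVP, 21.6 kcal/mol at ωB97X-D/def2-SVP and 23.8 kcal/mol at ωB97M-V/def2-TZVP. Going through them one at a time, in electronic energy in the gas phase, the change from B3LYP-D3(BJ)/def2-SVP to B3LYP-D3(BJ)/6-31G(d)//B3LYP-D3(BJ)/def2-SVP moves the barrier, counted from the separated molecules, by 0.0 kcal/mol: the two values count as about the same. Then, in electronic energy in the gas phase, the change from B3LYP-D3(BJ)/def2-SVP to B3LYP-D3(BJ)/def2-TZVP//B3LYP-D3(BJ)/def2-SVP raises the barrier, counted from the separated molecules, by 5.8 kcal/mol. And for the other functional, in electronic energy in the gas phase, the change from B3LYP-D3(BJ)/def2-SVP to ωB97X-D/def2-SVP//B3LYP-D3(BJ)/def2-SVP raises the barrier, counted from the separated molecules, by 3.7 kcal/mol.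

Last, where the step leads. The step ends with a reaction energy of -31.3 kcal/mol at ωB97M-V/def2-TZVP//B3LYP-D3(BJ)/def2-SVP in the gas phase, in electronic energy, between the separate, relaxed molecules of the two sides. The blind forecast of -15.0 kcal/mol for the reaction energy in electronic energy between the separate, relaxed molecules of the two sides at ωB97M-V/def2-TZVP//B3LYP-D3(BJ)/def2-SVP in the gas phase lies 16.3 kcal/mol over the calculated value. The path itself has a reaction energy of -23.2 kcal/mol at ωB97M-V/def2-TZVP//B3LYP-D3(BJ)/def2-SVP in the gas phase, in electronic energy, between the minima at the two ends of the path. The same path carries a reaction energy of -15.4 kcal/mol at B3LYP-D3(BJ)/def2-SVP in the gas phase, in electronic energy, between the minima at the two ends of the path.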